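Begin with what the forecaster could see, and what not. It had the two structures, the bonds that change, the level of theory, the medium and the question. It had no number from the calculation. You now sit in the same seat. Read the reaction as drawn: `CC[CH:4]=[N+:5]=[N-:3].C[C:6](C(=O)C(F)(F)F)=[CH2:8]>>CC[C@@H:4]1[N:5]=[N:3][CH2:8][C@@:6]1(C)C(=O)C(F)(F)F`. The step drawn here, read from left to right, is a 1,3-dipolar cycloaddition of a diazo compound to an alkene. Partner A is `CC[CH:4]=[N+:5]=[N-:3]`, which bears N3, C4 and N5, and partner B is `[CH2:8]=[C:6](C)C(=O)C(F)(F)F`, which bears C6 and C8.

What can you read off the drawing? C4 carries an ethyl group and one hydrogen. C6 carries a methyl group and a carbonyl group, and that carbonyl carbon carries a trifluoromethyl group. C8 is the methylene end of the double bond. Two bonds form, C4-C6 and N3-C8, and a five-membered ring closes with a double bond between N5 and N3. In the product C6-C8 drops to a single bond, and so does C4-N5.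

What should such a pair do? The forecaster reasoned that partner A was a reactive dipole. It reasoned that the two partners were polarised toward each other. The forecaster concluded that these two features should keep the barrier above the complex down. Which bond should be the shorter one at the saddle point? The forecaster expected C4-C6 to lead and N3-C8 to trail. It reasoned that the nitrogen end would be the less reactive terminus. It thought that the methyl and carbonyl groups on C6 would push the C4-C6 distance somewhat outward. The forecaster concluded that an exothermic step with long forming bonds should have an early transition state.

Now turn to the calculation. The path has a single stage, and the saddle point has a single imaginary frequency of 384i cm-1. How long is the C4-C6 contact there? The optimised structure has a C4-C6 distance of 2.35 Å at the transition state. The forecast of 2.25 Å for C4-C6 turned out 0.10 Å too short, which counts as a hit. And the bond on the nitrogen side? The same structure has an N3-C8 distance of 2.04 Å. The forecast of 2.55 Å for N3-C8 turned out 0.51 Å too long. The guess that C4-C6 would lead does not hold: N3-C8 is the shorter of the two at the saddle point. For scale, the product end of the path has a C4-C6 distance of 1.57 Å at the product end of the path and an N3-C8 distance of 1.48 Å. What does the imaginary mode do with these two bonds? C4-C6 makes up 48% of the stretching of the two forming bonds in the imaginary mode, and N3-C8 makes up 52% of the stretching of the two forming bonds in the imaginary mode.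

How far have the bonds come by the saddle point? By bond order is meant the Wiberg bond order in the IAO basis, by charge the IAO charge, at B3LYP-D3(BJ)/def2-SVP. The two forming bonds show a C4-C6 bond order of 0.28 at the transition state and an N3-C8 bond order of 0.44. C4-C6 has covered 30% of the way to its product bond order, and N3-C8 has covered 43% of the way to its product bond order. On average the two forming bonds stand at 36% of their change in bond order. The blind forecast that the transition state would be early holds: the saddle point is early. Within the partners the saddle point has a C4-N5 bond order of 1.30 at the transition state, a C6-C8 bond order of 1.42 and an N5-N3 bond order of 2.21.

How much charge has moved between the partners? Partner A has given up 0.18 e of charge at the transition state, and partner B has taken up 0.18 e of charge at the transition state. Take C4, the carbon that bears the ethyl group: the path has C4 with a charge of -0.23 e at the reactant end of the path and C4 with a charge of -0.09 e at the transition state.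

Now the energies. Unless something else is named, barriers are counted from the complex of the two partners and given in electronic energy, in the gas phase, at ωB97M-V/def2-TZVP//B3LYP-D3(BJ)/def2-SVP. What does it cost to bend each partner into its shape at the saddle point? The electronic distortion energy of partner B at B3LYP-D3(BJ)/def2-SVP in the gas phase, 9.0 kcal/mol, is smaller than that of partner A, 20.2 kcal/mol. The 20.2 kcal/mol of electronic energy to distort partner A, the 9.0 kcal/mol of electronic energy to distort partner B and the electronic interaction energy of -24.7 kcal/mol between them add up to the barrier of 4.5 kcal/mol in electronic energy above the separated molecules at B3LYP-D3(BJ)/def2-SVP in the gas phase. Over the whole step the calculation has a -30.9 kcal/mol reaction energy in electronic energy between the minima at the two ends of the path at ωB97M-V/def2-TZVP//B3LYP-D3(BJ)/def2-SVP in the gas phase. And the height above the complex? The computed answer is a barrier that comes to 14.9 kcal/mol in electronic energy above the complex of the two partners at ωB97M-V/def2-TZVP//B3LYP-D3(BJ)/def2-SVP in the gas phase. The blind forecast of 11.0 kcal/mol for the barrier in electronic energy above the complex of the two partners at ωB97M-V/def2-TZVP//B3LYP-D3(BJ)/def2-SVP in the gas phase turned out 3.9 kcal/mol too low.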